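Look with me at what sits on the reacting atoms, as drawn: `Brc1ccc([C:3]#[N+:9][CH2-:1])cc1.Fc1cc(F)cc([C:6]#[N:2])c1>>Fc1cc(F)cc([C:6]2=[N:2][CH2:1][N:9]=[C:3]2c2ccc(Br)cc2)c1`. The step drawn here, read from left to right, is a 1,3-dipolar cycloaddition of a nitrile ylide to a cyano group.

Start with the nitrile ylide on the left. What does C3 carry? A phenyl ring with bromine para to the point of attachment, and a triple bond to N9. N9 bears a formal positive charge, and its other neighbour is C1, a methylene end with a formal negative charge. Now the partner, the nitrile. C6 carries a phenyl ring with two fluorines, each meta to the point of attachment, and a triple bond to N2. N2 is the terminal atom of that cyano group.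

And the right side? You find one molecule, built around a ring of five atoms that runs C6, N2, C1, N9, C3 and back to C6. Which bonds are new? Two of them: C3-C6 forms between the carbon bearing the bromine-substituted ring and the nitrile carbon, and C1-N2 forms between the methylene end and the nitrile nitrogen. Which bonds are gone? Neither molecule loses an atom, and no pair of bonded atoms comes apart. What changes is how the multiple bonds are drawn: C6-N2, triple on the left, is double on the right, and the triple bond of the ylide is drawn as a double bond between its carbon and nitrogen in the ring. What about C1? It is now a methylene group between N2 and N9, and the formal charges on C1 and N9 are gone.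

The geometries come from B3LYP-D3(BJ)/def2-SVP and stay the same at both levels; reaction energies are differences between the separate, relaxed molecules of the two sides; electronic energies in the gas phase are used throughout. The reaction energy of this step is -61.9 kcal/mol at B3LYP-D3(BJ)/def2-SVP, -65.6 kcal/mol at ωB97M-V/def2-TZVP; that is a shift of -3.7 kcal/mol. Among the 54 steps counted for this class, the median shift is -3.0 kcal/mol and eight of ten fall between -3.8 kcal/mol and -2.5 kcal/mol; among those counted, this step lies inside that span. For a further step in this class, take 3.0 kcal/mol off the value at B3LYP-D3(BJ)/def2-SVP, and the result estimates that step's reaction energy at ωB97M-V/def2-TZVP; 0.8 kcal/mol is the margin (how far that span reaches from its median); what the margin covers is the shift's spread among the counted steps, not the error of either level. Applied to this step, the rule turns -61.9 kcal/mol into -64.9 kcal/mol (less 3.0 kcal/mol), against -65.6 kcal/mol at ωB97M-V/def2-TZVP, 0.7 kcal/mol away, inside the margin; the rule aside, 3.7 kcal/mol separates the value at B3LYP-D3(BJ)/def2-SVP from the value at ωB97M-V/def2-TZVP.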